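At the reactant end of the path stand the two partners of the reaction, written here with labels on the reacting atoms: `Clc1ccc([C:1]#[N+:4][S-:8])cc1.C[C:5]#[C:7]Br>>C[c:5]1[s:8][n:4][c:1](-c2ccc(Cl)cc2)[c:7]1Br`. The step drawn here, read from left to right, is a 1,3-dipolar cycloaddition of a nitrile sulfide to an alkyne. In the nitrile sulfide, C1 carries a chlorophenyl group and a triple bond to N4, and N4 is bound to S8; the formal positive charge sits on N4, the formal negative charge on S8. In the alkyne, a triple bond joins C5 and C7; C5 carries a methyl group and C7 a bromine atom. The two ends of the alkyne thus differ, and the drawing assigns them: C1 is joined to C7, S8 to C5. Two bonds form, C1-C7 and S8-C5, and the drawing shows no bond breaking. The product drawn holds a five-membered ring of three carbons, one nitrogen and one sulfur. Read round that ring, the atoms run C5, S8, N4, C1, C7, with the methyl group on C5, the chlorophenyl group on C1 and the bromine atom on C7. C1-N4 and C7-C5, triple bonds on the left of the drawing, are ring bonds on the right.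

For all that comes next, the level is B3LYP-D3(BJ)/def2-SVP in the gas phase and the energies are given in electronic energy, unless something else is named; a barrier is counted from the complex of the two partners. Likewise, by bond order is meant the Wiberg bond order in the IAO basis, by charge the IAO charge. Where on the path does the transition state lie? The transition state lies at 22% of the stretch of the path in which the bonds change. Attention goes to C1, C7, S8 and C5 there: 22% into the stretch of the path in which the bonds change, the electronic energy at B3LYP-D3(BJ)/def2-SVP in the gas phase stands at 17.1 kcal/mol above the complex of the two partners; C1-C7 is 2.38 Å long (bond order 0.20), S8-C5 is 2.72 Å long (0.22). Is the transition state early or late? Judged by how far the bond changes have come, the transition state is early. How high is the climb to it? The calculation arrives at a barrier in electronic energy above the complex of the two partners at B3LYP-D3(BJ)/def2-SVP in the gas phase that comes to 17.1 kcal/mol. Beside it stands a barrier in electronic energy above the complex of the two partners at ωB97M-V/def2-TZVP//B3LYP-D3(BJ)/def2-SVP in the gas phase that comes to 19.0 kcal/mol. Along the path the bonds change in one stage.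

How long are C1-C7 and S8-C5, and which bond orders do they have, near the close of the stretch? 98% into the stretch of the path in which the bonds change, the electronic energy at B3LYP-D3(BJ)/def2-SVP in the gas phase stands at 57.1 kcal/mol below the complex of the two partners; C1-C7 is 1.48 Å long (bond order 1.16), S8-C5 is 1.88 Å long (1.08). At 98% of that stretch the path is not yet at its end: the energy there lies 16.6 kcal/mol above the minimum at the product end of the path. The step has a reaction energy in electronic energy between the minima at the two ends of the path at B3LYP-D3(BJ)/def2-SVP in the gas phase that comes to -73.7 kcal/mol. On the same geometries the more reliable ωB97M-V/def2-TZVP gives this step a reaction energy of -83.1 kcal/mol.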